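How far along its path does the saddle point of this step lie, and does the step go with the others of its class?

Begin with the ring of atoms in which the bonds change, and read it off the reaction `Fc1ccccc1[C:4]#[N+:3][O-:5].C/[CH:6]=[CH:8]/C=O>>C[C@H:6]1[C:4](c2ccccc2F)=[N:3][O:5][C@@H:8]1C=O`: at the saddle point the reacting atoms form a ring of five, and going round it you meet C4, N3, O5, C8 and C6. The step drawn here, read from left to right, is a 1,3-dipolar cycloaddition of a nitrile oxide to an alkene.

Now take the two molecules in turn, just as they are drawn. The nitrile oxide is `Fc1ccccc1[C:4]#[N+:3][O-:5]`. Its three reacting atoms form a chain: C4 is triple-bonded to N3, and N3 is bonded to O5. N3 carries a formal positive charge and O5 a formal negative one. C4 has one further substituent, a phenyl ring, and that ring bears a fluorine atom on the carbon adjacent to the one bonded to C4.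

The alkene is `C/[CH:6]=[CH:8]/C=O`. Its two reacting atoms, C6 and C8, are joined by a double bond. C6 bears a methyl group and one hydrogen. C8 bears an aldehyde group and one hydrogen. The carbon of the aldehyde group is bonded directly to C8, and its oxygen takes no part in the bond changes as drawn.

Now the changes themselves. Two bonds form: C4-C6 joins the carbon of the nitrile oxide to the carbon that bears the methyl group, and O5-C8 joins the oxygen of the nitrile oxide to the carbon that bears the aldehyde group. No bond breaks as drawn. C6-C8 drops to a single bond, and C4-N3 drops to a double bond.

The product is `C[C@H:6]1[C:4](c2ccccc2F)=[N:3][O:5][C@@H:8]1C=O`, and it carries no formal charges. C4 keeps the fluorinated phenyl ring and has its double bond to N3. C6 keeps the methyl group and is bonded to C4 and C8. C8 keeps the aldehyde group and is bonded to C6 and O5. Both C6 and C8 are drawn as stereocentres. The three groups therefore stand on three neighbouring ring carbons, in the order C4, C6, C8.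

Counted from the complex of the two partners, the energies are electronic, at B3LYP-D3(BJ)/def2-SVP in the gas phase; how far a bond has come is measured by the share made of its change in Wiberg bond order from end to end of the path. The step has a barrier of 16.5 kcal/mol and a reaction energy of -26.8 kcal/mol. At the saddle point C4-C6 measures 2.12 Å (bond order 0.35) and O5-C8 measures 2.37 Å (bond order 0.19). On the mean the two forming bonds have come 28% of their way at the saddle point; the 1,461 steps of its class computed alike show a median of 26%, eight of ten between 21% and 31%: this step lies inside that span. Cut in two at their median reaction energy, -34.6 kcal/mol, these steps part so: the more downhill half has its saddle points at a median of 24%, the other half at 29%: in this class the bonds have come less far at the saddle points of the more downhill steps; this step is of the less downhill half. Beside two other classes computed alike, from the most downhill on, each with its median reaction energy and the median of how far the bonds have come at its saddle points: this step's class, 1,461 steps: -34.6 kcal/mol, 26%; a Claisen-type [3,3]-sigmatropic rearrangement of an allyl vinyl or allyl aryl ether, sulfide or amine, 2,117 steps: -16.3 kcal/mol, 44%; a loss of dinitrogen from a 2,5-disubstituted tetrazole to a nitrile imine, 74 steps: +20.4 kcal/mol, 68%. On a next step of this step's class allow for 5 points to either side of the class's median: eight of ten or more of its steps lie within that; less far the more downhill that next step is. For steps of this kind the more reliable ωB97M-V/def2-TZVP puts the reaction energy about 10 kcal/mol lower than B3LYP-D3(BJ)/def2-SVP does, which would make it about -37 kcal/mol for this step. At ωB97M-V/def2-TZVP the median reaction energy for this step's class would be about -45 kcal/mol in place of -34.6 kcal/mol.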